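A: Start with what the forecaster could see: the two drawn structures, `C/[CH:8]=[C:2](\O)[CH:7]([NH2:5])O` going to `CC1C(O)C1(N)O`, the list of bonds that change, and the question asked. No length, no energy and no charge from the calculation was in view.

B: And the bonds themselves?

A: They can be read off the drawing. C7-N5 breaks. C2-N5 forms, so the amino group moves from one carbon to its neighbour. C7-C8 forms, and that closes a three-membered carbon ring in the product. No proton moves, and both hydroxyl groups stay where they are.

B: What did the forecaster make of that?

A: The forecaster pictured the nitrogen bridging C7 and C2 while C8 swings round toward C7. It reasoned that a shift of a saturated amino group with no ion to push it should be costly. It also reasoned that the product ring should make the step climb in energy, so the barrier was expected to be high.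

B: And the geometry?

A: The forecaster argued that an energy-consuming step should have a transition state like the product, so it guessed a late one. The forming bond to nitrogen was expected to be already fairly short. The breaking bond to nitrogen was expected to be only a little longer than that, with the nitrogen almost symmetric between the two carbons.

B: Then to the optimised saddle point. Where does the nitrogen sit with respect to C2?

A: The structure has C2-N5 measuring 1.59 Å at the transition state, and the forecast of 1.95 Å for C2-N5 was 0.36 Å too long.

B: What about its old partner?

A: There the geometry shows C7-N5 measuring 2.01 Å. The forecast of 2.05 Å for C7-N5 was 0.04 Å too long, which counts as a hit.

B: And the ring closure, how close are the two carbons?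

A: The saddle point has C7-C8 measuring 2.45 Å, against C7-C8 measuring 1.53 Å at the product end of the path.

B: Lengths are one gauge. How far have the bonds come in bond order?

A: A word on the terms: charges are IAO charges and bond orders are Wiberg bond orders in the IAO basis, at B3LYP-D3(BJ)/def2-SVP. On that scale C2-N5 stands at 66% of its change in bond order at the transition state, and C7-N5 stands at 61% of its change in bond order.

B: The carbon-carbon bond?

A: C7-C8 stands at 9% of its change in bond order. Over the set, on average the three forming and breaking bonds stand at 46% of their change in bond order.

B: What does that say on the position along the path?

A: On that question, the blind forecast that the transition state would be late does not hold: this is a central transition state.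

B: Which motion carries the molecule over the top?

A: The saddle point has a single imaginary frequency of 557i cm-1. Within that mode, of the stretching of the three forming and breaking bonds in the imaginary mode, C7-N5 makes up 67%.

B: Does charge move while this happens?

A: At the alkene end the calculation finds -0.24 e on C8 at the reactant end of the path and -0.47 e on C8 at the transition state.

B: Now the energies. What is the convention?

A: Here it is: what follows is electronic energy at ωB97M-V/def2-TZVP on geometries from B3LYP-D3(BJ)/def2-SVP in the gas phase wherever nothing else is named, with each barrier counted from the minimum at the reactant end of the path.

B: What separates the two minima?

A: The path has a reaction energy in electronic energy between the minima at the two ends of the path at ωB97M-V/def2-TZVP//B3LYP-D3(BJ)/def2-SVP in the gas phase that comes to 10.2 kcal/mol.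

B: How high is the climb, and does the functional matter?

A: One functional yields an 81.8 kcal/mol barrier in electronic energy above the minimum at the reactant end of the path at M06-2X/def2-TZVP//B3LYP-D3(BJ)/def2-SVP in the gas phase. The reference value is a 79.5 kcal/mol barrier in electronic energy above the minimum at the reactant end of the path at ωB97M-V/def2-TZVP//B3LYP-D3(BJ)/def2-SVP in the gas phase.

B: And set against the number given beforehand?

A: The blind forecast of 62.0 kcal/mol for the barrier in electronic energy above the minimum at the reactant end of the path at ωB97M-V/def2-TZVP//B3LYP-D3(BJ)/def2-SVP in the gas phase was 17.5 kcal/mol too low.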